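`C[N:7]([C:4](N)=[O:1])[C@H:8](C)O>>C/[N:7]=[C:4](\N)[O:1][C@H:8](C)O`

As drawn, a urea carries on one nitrogen a methyl group and a carbon that bears a methyl and a hydroxyl group. That carbon leaves the nitrogen for the carbonyl oxygen, which gives an isourea: C8-O1 forms and C8-N7 breaks. Which bond has come furthest at the transition state, the one from the hydroxyl-bearing carbon to the urea nitrogen or the one from that carbon to the carbonyl oxygen?

The reactant is `C[N:7]([C:4](N)=[O:1])[C@H:8](C)O` and the product is `C/[N:7]=[C:4](\N)[O:1][C@H:8](C)O`. The reacting atoms form a ring of four atoms at the transition state.

The Wiberg bond orders (IAO basis, at B3LYP-D3(BJ)/def2-SVP) of the bonds that change, each at the reactant end of the path, at the transition state and at the product end: C8-O1 0.00, 0.25, 0.87; C8-N7 0.92, 0.23, 0.01; N7-C4 1.17, 1.46, 1.68; C4-O1 1.56, 1.31, 1.05.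

C8 is the carbon that bears the hydroxyl group, N7 the methylated nitrogen next to it, and O1 the carbonyl oxygen of the urea. In the calculation, at the transition state C8-N7, which breaks, has gone through 76% of its change in bond order, the most among the bonds that form or break, and C8-O1, which forms, through 29%, the least.

Over the bonds that form or break (C8-O1 and C8-N7), and not over those that only change their order, the synchronicity at the transition state comes to 0.55; at 1 all of them would have gone through the same share of their change in bond order.

The IAO charges on the labelled atoms, at B3LYP-D3(BJ)/def2-SVP, in e, again at the reactant end of the path, the transition state and the product end: C8 0.22, 0.30, 0.29; N7 -0.22, -0.46, -0.43; C4 0.49, 0.46, 0.43; O1 -0.55, -0.59, -0.38.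

N7 holds three carbon neighbours in the reactant as drawn: its methyl group, C4 of the carbonyl group and C8. In the product it keeps the methyl group and a double bond to C4. By the computed charges, the largest shift toward negative charge among the labelled atoms on the way to the transition state is N7's: 0.24 e.

Summed without regard to sign, the charge on the labelled atoms is larger at the transition state than at either end of the path.

The Wiberg orders of an atom's own changing bonds, summed at the reactant end of the path, then at the transition state, then at the product end: N7 (C8-N7 and N7-C4): 2.09, 1.69, 1.69, with a value at the transition state that is neither its lowest nor its highest by as much as 0.10.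

For the passage of C8 from the nitrogen to the oxygen the calculation gives a 64.1 kcal/mol barrier in electronic energy above the minimum at the reactant end of the path at ωB97M-V/def2-TZVP//B3LYP-D3(BJ)/def2-SVP in the gas phase.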